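The dipole `CC(=O)[C:2]#[N+:8][O-:6]` carries an acetyl group on C2, which is joined through N8 to the terminal oxygen O6. The alkene `[CH2:9]=[CH:3]c1cccnc1` carries a pyridyl ring on C3, whereas C9 is an unsubstituted methylene end. In the product `CC(=O)[C:2]1=[N:8][O:6][CH2:9][C@H:3]1c1cccnc1` these five atoms make up one ring. C2-C3 forms and O6-C9 forms in the same step. C3-C9 drops to a single bond, and C2-N8 drops from a triple to a double bond. The pyridyl-bearing carbon thus ends up next to the acetyl-bearing carbon, and the methylene end sits on oxygen.

The forecaster reasoned that no bond has to be broken outright and that two pi bonds would be traded for two sigma bonds. On this ground the step was expected to release a large amount of energy. The forecaster argued that the acetyl group would draw electron density out of the dipole and should speed the addition. It reasoned that the pyridyl ring would stabilise the alkene and might also stabilise the developing character at C3. The barrier was therefore expected to be low.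

A convention is needed for what follows: the level is ωB97M-V/def2-TZVP//B3LYP-D3(BJ)/def2-SVP in the gas phase and the energies are given in electronic energy, unless something else is named; a barrier is counted from the separated molecules. For the saddle point the calculation gives a barrier of 12.5 kcal/mol in electronic energy above the separated molecules at ωB97M-V/def2-TZVP//B3LYP-D3(BJ)/def2-SVP in the gas phase. On the height of the climb, the blind forecast of 9.0 kcal/mol for the barrier in electronic energy above the separated molecules at ωB97M-V/def2-TZVP//B3LYP-D3(BJ)/def2-SVP in the gas phase came out 3.5 kcal/mol too low. For the whole step the calculation gives a reaction energy of -51.8 kcal/mol in electronic energy between the separate, relaxed molecules of the two sides at ωB97M-V/def2-TZVP//B3LYP-D3(BJ)/def2-SVP in the gas phase. On this quantity, the blind forecast of -45.0 kcal/mol for the reaction energy in electronic energy between the separate, relaxed molecules of the two sides at ωB97M-V/def2-TZVP//B3LYP-D3(BJ)/def2-SVP in the gas phase came out 6.8 kcal/mol too high.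

The same saddle point can be quoted from another starting point. The two partners form a complex on their way to the transition state, and from there the calculation gives a barrier of 19.6 kcal/mol in electronic energy above the complex of the two partners at ωB97M-V/def2-TZVP//B3LYP-D3(BJ)/def2-SVP in the gas phase. The distance between the two zeros is also available: counted from the complex of the two partners the barrier in electronic energy at B3LYP-D3(BJ)/def2-SVP in the gas phase is 8.5 kcal/mol higher than counted from the separated molecules. The depth of the complex is no sharp number here: in a double-zeta basis close partners borrow each other's basis functions, and that lowers both the complex and the transition state by a few kcal/mol against the separated molecules.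

The level of theory is the other thing that can be varied while the geometry is kept. According to the calculations, on this one geometry the barrier in electronic energy above the separated molecules in the gas phase comes to 8.3 kcal/mol at B3LYP-D3(BJ)/def2-SVP, 11.0 kcal/mol at B3LYP-D3(BJ)/def2-TZVP, 15.8 kcal/mol at M06-2X/def2-TZVP, 10.6 kcal/mol at PBE0-D3(BJ)/def2-TZVP and 12.5 kcal/mol at ωB97M-V/def2-TZVP. The shifts between these values come next. With the functional kept, going from B3LYP-D3(BJ)/def2-SVP to B3LYP-D3(BJ)/def2-TZVP//B3LYP-D3(BJ)/def2-SVP, in electronic energy in the gas phase, raises the barrier by 2.7 kcal/mol. For a second functional, going from B3LYP-D3(BJ)/def2-SVP to PBE0-D3(BJ)/def2-TZVP//B3LYP-D3(BJ)/def2-SVP, in electronic energy in the gas phase, raises the barrier by 2.3 kcal/mol. For a third, going from B3LYP-D3(BJ)/def2-SVP to M06-2X/def2-TZVP//B3LYP-D3(BJ)/def2-SVP, in electronic energy in the gas phase, raises the barrier by 7.5 kcal/mol.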